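Notes to self on the ring closure of `CC(=C=O)CC(=O)O` to `C[C@@]12C[C@]1(O)OC2=O`. The forecaster could see the two drawn structures, the list of bonds that change, the method and the medium. It saw no energy, no length and no bond order from the calculation.

What the drawings say: `C[C:5](C[C:6](O)=[O:9])=[C:3]=O>>C[C@@:5]12C[C@:6]1(O)[O:9][C:3]2=O`. C5 carries a methyl group, the ketene carbon C3 and a methylene group that leads on to the acid carbon C6. C6-C5 forms and C3-O9 forms. The reacting atoms C5, C3, O9 and C6 make a ring of four atoms. In the product C5, the methylene carbon and C6 also make a ring of three atoms, and the two rings share the C6-C5 edge.

Now the forecast. The forecaster reasoned that the oxygen lone pair would reach for the central ketene carbon while the carbon-carbon bond would trail. It therefore expected the new carbon-oxygen bond to be the shorter of the two forming bonds at the saddle point. The forecaster argued that the single methylene tether would hold the two ends close, so that the two lengths could not spread widely. The forecaster judged the bicyclic product to be much less stable than the open ketene acid, so it expected a strongly uphill step. From that it inferred that the saddle point should look like the product, with both new bonds already fairly short. For the barrier the forecaster thought that the cost of a four-center closure and the cost of building the fused rings would both have to be paid, so it expected a very large value.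

Then the calculation, geometry to begin with. The saddle point shows lengths of 1.88 Å for C6-C5 and 1.55 Å for C3-O9 at the transition state. For reference, the calculation gives C6-C5 measuring 1.52 Å at the product end of the path and C3-O9 measuring 1.39 Å. On the shape of the path, the path runs in one stage.

A convention for what comes next: bond orders are Wiberg bond orders in the IAO basis and charges are IAO charges, at B3LYP-D3(BJ)/def2-SVP. By that count, C6-C5 has covered 49% of the way to its product bond order at the transition state, and C3-O9 has covered 68% of the way to its product bond order. Averaged, the two forming bonds have made 58% of their change in bond order on average.

A convention for the energies: barriers are counted from the minimum at the reactant end of the path; unless something else is named they are given in electronic energy, in the gas phase, at M06-2X/def2-TZVP//B3LYP-D3(BJ)/def2-SVP. The calculation gives a barrier of 39.4 kcal/mol in electronic energy above the minimum at the reactant end of the path at M06-2X/def2-TZVP//B3LYP-D3(BJ)/def2-SVP in the gas phase. For the whole step it gives a reaction energy of 26.1 kcal/mol in electronic energy between the minima at the two ends of the path at M06-2X/def2-TZVP//B3LYP-D3(BJ)/def2-SVP in the gas phase.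

Verdicts, item by item. On the carbon-carbon length: the blind forecast of 1.98 Å for C6-C5 at the transition state came out 0.10 Å too long, which counts as a hit. On the carbon-oxygen length: the forecast of 1.70 Å for C3-O9 came out 0.15 Å too long, which counts as a hit. On the height of the climb: the blind forecast of 52.0 kcal/mol for the barrier in electronic energy above the minimum at the reactant end of the path at M06-2X/def2-TZVP//B3LYP-D3(BJ)/def2-SVP in the gas phase came out 12.6 kcal/mol too high. On the look of the saddle point: the blind forecast that the transition state would be late does not hold: this is a central transition state.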